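Which groups sit on the reacting atoms? Read them off the drawing: `C[C:6]1=[CH:8][C:3](=O)[C@@:5]1(C)c1ccco1>>C/[C:6]([CH:8]=[C:3]=O)=[C:5](/C)c1ccco1`. As drawn, from left to right, this step is an electrocyclic ring opening of a cyclobutenone to a vinylketene.

What does C5 carry? It bears a methyl group and a furan ring, joined through the furan carbon next to the ring oxygen, and it is a stereocentre as drawn. Its neighbour C6 bears a methyl group of its own, C8 bears one hydrogen, and C3 is the carbonyl carbon. On the left you have a ring of four carbons. C8-C6 is the double bond of that ring, and the carbonyl carbon stands between C8 and C5.

Which bond is gone? C3-C5 breaks, and the ring is open on the right. Which bonds are new? None joins two atoms that were apart on the left; the change lies in the orders of bonds already there. C3-C8 rises to a double bond, and C3 now has double bonds to both C8 and its oxygen, which makes the ketene end of the chain. C6-C5 rises to a double bond, and C8-C6 drops to a single bond. On the right, C5 is no stereocentre, and the two methyl groups stand trans across C6-C5 as drawn.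

The two levels differ in how the energy is computed, not in the structures: the geometries are those of B3LYP-D3(BJ)/def2-SVP; the energies are electronic, in the gas phase; a reaction energy is the difference between the minima at the two ends of the path. This step's reaction energy reads -1.2 kcal/mol at B3LYP-D3(BJ)/def2-SVP and 3.1 kcal/mol at ωB97M-V/def2-TZVP; that is a shift of +4.3 kcal/mol; the reaction energy's sign turns between the two levels. Among the 127 steps counted for this class, the median shift is +3.3 kcal/mol, with eight of ten between +1.9 kcal/mol and +5.0 kcal/mol; among those counted, this step lies inside that span. On a further step of the class, add 3.3 kcal/mol to the value at B3LYP-D3(BJ)/def2-SVP, and the result estimates that step's reaction energy at ωB97M-V/def2-TZVP, allowing 1.7 kcal/mol (how far that span reaches from its median); the margin tells how well the one level can stand in for the other in this class, not how accurate either is; the margin, 1.7 kcal/mol, is more than half of the median's 3.3 kcal/mol: the rule tells which way the reaction energy shifts rather than by how much. On this step: -1.2 kcal/mol plus 3.3 kcal/mol gives 2.1 kcal/mol; the value computed at ωB97M-V/def2-TZVP is 3.1 kcal/mol; the two values lie 1.0 kcal/mol apart, inside the margin; if the 3.3 kcal/mol is left out, the gap comes to 4.3 kcal/mol.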